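`C=[C:3](C)[C:6](N)(N)/[CH:2]=[CH:7]\[CH3:1]`

Two amino groups sit on C6 of the reactant in `C=[C:3](C)[C:6](N)(N)/[CH:2]=[CH:7]\[CH3:1]>>N[C:6](N)=[CH:2][CH:7]=[CH2:1].C=[CH:3]C`, and C3 next to it carries a methyl group and a methylene end joined to it by a double bond. The steps of its class are taken from two public data sets and computed anew: those in which the same pattern of bonds between the same elements forms, breaks and changes in order. In the reactant `C=[C:3](C)[C:6](N)(N)/[CH:2]=[CH:7]\[CH3:1]`, C6 bears no hydrogen: its four bonds go to the two nitrogen atoms, to C3 and to C2. C2 and C7 are joined by a double bond, each of them bears one hydrogen, and as drawn C6 and C1 stand cis across that bond. C1 is a methyl carbon, and H1 is one of its three hydrogens. C3 bears no hydrogen in the reactant. Its double bond to the methylene end stands unchanged in the product, and neither amino group takes part in a bond change. The reacting atoms are C3, C6, C2, C7, C1 and H1, and at the saddle point they form a ring of six atoms. H1 passes from carbon to carbon: the C1-H1 bond breaks and the C3-H1 bond forms. The C6-C3 bond breaks as well, and this divides the molecule into two fragments. C2-C7 drops to a single bond, and C1-C7 and C6-C2 each rise to a double bond. One fragment is propene, `C=[CH:3]C`, in which C3 now bears the former H1 in place of C6. The other is the diene `[CH2:1]=[CH:7][CH:2]=[C:6](N)N`, whose new double bonds are C6-C2 and C1-C7, with both amino groups on C6 and with C1 now a methylene end. Gas phase, electronic energies, barriers from the minimum at the reactant end of the path; the geometries come from B3LYP-D3(BJ)/def2-SVP. The barrier of this step: 51.2 kcal/mol at B3LYP/def2-SVP; 50.2 kcal/mol at B3LYP-D3(BJ)/def2-SVP; the move, -1.0 kcal/mol. Of its class 30 steps are computed alike: for them that move has a median of -1.1 kcal/mol, and eight of ten lie between -1.5 kcal/mol and -0.6 kcal/mol: this step lies inside that span. For a next step of this class computed alike: add the class's median to the barrier at B3LYP/def2-SVP and allow for 0.5 kcal/mol: in eight of ten or more of these steps the sum lay that near the barrier at B3LYP-D3(BJ)/def2-SVP. This step's own sum, 50.1 kcal/mol, misses its barrier at B3LYP-D3(BJ)/def2-SVP by 0.1 kcal/mol: within the allowance; with nothing added the two barriers lie 1.0 kcal/mol apart; this step is itself among the 30 steps counted. On the same geometries the more reliable ωB97M-V/def2-TZVP gives this step a barrier of 60.6 kcal/mol.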